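The groups at the reacting atoms can be read off the two partners as drawn. The ketene `C[CH:6]=[C:1]=O` carries a methyl group and one hydrogen on C6, and C6 is doubly bonded to C1. C1 is the central ketene carbon: it holds no substituent, only its two double bonds, one to C6 and one to the ketene oxygen. The carbonyl compound `FC(F)(F)[CH:9]=[O:3]` carries a trifluoromethyl group and one hydrogen on C9, and C9 is doubly bonded to O3, which bears no further group. The three fluorines stand on the carbon next to C9, and the three methyl hydrogens on the carbon next to C6. The change as drawn is `C[CH:6]=[C:1]=O.FC(F)(F)[CH:9]=[O:3]>>C[C@@H:6]1[C:1](=O)[O:3][C@H:9]1C(F)(F)F`. As drawn, from left to right, this step is a [2+2] cycloaddition of a ketene with a carbonyl compound to a beta-lactone.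

Four labelled atoms take part in the bond changes: C6 and C1 from the ketene, C9 and O3 from the carbonyl compound. Two bonds form between the partners. C6-C9 joins the methyl-bearing carbon to the carbon that bears the trifluoromethyl group. C1-O3 joins the central ketene carbon to the oxygen of the carbonyl compound. C6-C1 drops to a single bond. C9-O3 also drops to a single bond. The product `C[C@@H:6]1[C:1](=O)[O:3][C@H:9]1C(F)(F)F` is a four-membered ring that runs from C6 to C1, on to O3, on to C9 and back to C6. C1 keeps its double bond to the ketene oxygen, so the ring holds a carbonyl group, and O3 now has two single bonds, one to C1 and one to C9. C6 keeps its methyl group and its hydrogen, and C9 keeps its trifluoromethyl group and its hydrogen, so these two groups stand on neighbouring ring atoms. In the product, C6 and C9 each bear four different substituents, and the drawing fixes the configuration at both. Every atom of the two partners is found in the one product molecule.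

A bond's progress is the share made of its change in Wiberg bond order from end to end of the path; the energies, electronic, in the gas phase, at B3LYP-D3(BJ)/def2-SVP, count from the complex of the two partners. This step's barrier is 21.6 kcal/mol and its reaction energy -34.8 kcal/mol. At the saddle point C6-C9 measures 2.03 Å (bond order 0.43) and C1-O3 measures 2.10 Å (bond order 0.24). On the mean the two forming bonds have come 33% of their way at the saddle point; the 342 steps of its class computed alike show a median of 34%, eight of ten between 29% and 41%: this step lies inside that span. Of these steps the half with a reaction energy of -30.7 kcal/mol or under has its saddle points at a median of 32%, the other half at 36%: in this class the two halves do not part clearly; this step is of the more downhill half. Its class beside two others computed alike, in the order of their median reaction energies; each gives that median and the median of how far the bonds have come at the saddle points: 273 steps of the kind a 1,3-dipolar cycloaddition of a nitrile imine to an alkene: -56.0 kcal/mol, 23%; this step's own class, 342 steps: -30.7 kcal/mol, 34%; 143 steps of the kind a [2+2] cycloreversion of a beta-lactone to a ketene and a carbonyl compound: +25.4 kcal/mol, 62%.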